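A: Take `CCCc1cc[c:5]([O:7][C:6](C)=[S:2])cc1>>CCCc1cc[c:5]([S:2][C:6](C)=[O:7])cc1`. On the left, the ring carbon C5 carries O7, and O7 is bonded to C6, which bears a methyl group and is double-bonded to S2. A propyl chain stands para to C5 on the ring.

B: And on the right?

A: S2 is bonded to C5, C6 keeps its methyl group, and O7 is the doubly bonded atom on C6. So C5-S2 forms and C5-O7 breaks, while O7-C6 rises to a double bond and C6-S2 drops to a single bond.

A: The step drawn here, read from left to right, is a 1,3 shift of an aryl group from oxygen to sulfur in O-aryl thiono compounds.

B: How high is the saddle point, then? And which kind of energy, counted from where, stands behind the word barrier?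

A: We begin with the convention: what follows is electronic energy at ωB97M-V/def2-TZVP on geometries from B3LYP-D3(BJ)/def2-SVP in the gas phase, with each barrier counted from the reactant at its lowest located minimum, wherever nothing else is named. For the saddle point, the calculation finds a barrier of 44.8 kcal/mol above the reactant at its lowest located minimum, in electronic energy at ωB97M-V/def2-TZVP//B3LYP-D3(BJ)/def2-SVP in the gas phase.

B: Now add the zero-point energy.

A: Then comes a barrier of 43.0 kcal/mol above the reactant at its lowest located minimum, in electronic energy with zero-point energy at ωB97M-V/def2-TZVP//B3LYP-D3(BJ)/def2-SVP in the gas phase.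

B: Enthalpy?

A: Here we have a barrier of 43.0 kcal/mol above the reactant at its lowest located minimum, in enthalpy at ωB97M-V/def2-TZVP//B3LYP-D3(BJ)/def2-SVP in the gas phase.

B: And free energy?

A: The next entry is a barrier of 43.2 kcal/mol above the reactant at its lowest located minimum, in free energy (harmonic, 1 atm) at ωB97M-V/def2-TZVP//B3LYP-D3(BJ)/def2-SVP in the gas phase.

B: How large is that shift with the method that made the geometries?

A: At B3LYP-D3(BJ)/def2-SVP in the gas phase, free energy (harmonic, 1 atm) in place of electronic energy lowers the barrier, counted from the reactant at its lowest located minimum, by 1.6 kcal/mol.

B: What happens if the low modes are treated differently?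

A: That treatment brings a barrier of 43.0 kcal/mol above the reactant at its lowest located minimum, in free energy (low modes after Grimme, 1 atm) at ωB97M-V/def2-TZVP//B3LYP-D3(BJ)/def2-SVP in the gas phase.

B: What about the standard state?

A: A standard state is the reference pressure or concentration at which each species is taken when its free energy is quoted. The other reference gives a barrier of 43.2 kcal/mol above the reactant at its lowest located minimum, in free energy (harmonic, 1 M) at ωB97M-V/def2-TZVP//B3LYP-D3(BJ)/def2-SVP in the gas phase. Its partner with the low-mode treatment is a barrier of 43.0 kcal/mol above the reactant at its lowest located minimum, in free energy (low modes after Grimme, 1 M) at ωB97M-V/def2-TZVP//B3LYP-D3(BJ)/def2-SVP in the gas phase.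

B: Every one of these starts from the lowest minimum of the reactant. What of the minimum at the reactant end of the path as a starting point?

A: From there the count comes to a barrier of 44.8 kcal/mol above the minimum at the reactant end of the path, in electronic energy at ωB97M-V/def2-TZVP//B3LYP-D3(BJ)/def2-SVP in the gas phase.

B: Where does the step lead?

A: The step has a -11.9 kcal/mol reaction energy between the minima at the two ends of the path, in electronic energy at ωB97M-V/def2-TZVP//B3LYP-D3(BJ)/def2-SVP in the gas phase. The calculation gives a -10.9 kcal/mol reaction energy between the minima at the two ends of the path, in electronic energy at B3LYP-D3(BJ)/def2-SVP in the gas phase.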